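`CC(=O)OC[C:9](=O)[O:7]/[CH:4]=[CH:3]\[C:8](C)=[O:2]>>CC(=O)OC[C:9](=O)[O:2]/[C:8](C)=[CH:3]\[CH:4]=[O:7]`

`C[C:8](=[O:2])/[CH:3]=[CH:4]\[O:7][CH:9]=O>>C/[C:8]([O:2][CH:9]=O)=[CH:3]/[CH:4]=[O:7]`

Read from left to right, both reactions drawn here are of one class: each is a 1,5-shift of an acyl group between the two oxygens of an enol ester of a 1,3-dicarbonyl compound.

Both reactions share one reacting chain of five atoms, O7, C4, C3, C8 and O2, and one acyl carbon, C9. In each reactant O7 links C9 to the alkene carbon C4; C4 carries a hydrogen and is double-bonded to C3; C3 is bonded to C8, a ketone carbon with a methyl group and the carbonyl oxygen O2. The reacting bonds are the same in both: O2-C9 forms and O7-C9 breaks. Along the chain, C3-C4 drops to a single bond, C8-C3 rises to a double bond, C4-O7 rises to a double bond and O2-C8 drops to a single bond. The one group that differs sits on C9 itself, the atom shared by O2-C9 and O7-C9. In the acetoxymethyl member C9 bears an acetoxymethyl group, attached through its methylene carbon, and the reactant is an ester of acetoxyacetic acid. In the hydrogen member C9 bears a hydrogen atom, and the reactant is a formate. Each product is again an enol ester: O2 now links C9 to the alkene carbon C8, which retains its methyl group, while C4 and O7 make up an aldehyde group.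

At 1.0 kcal/mol or less a gap counts as too close to call; electronic energy and the gas phase apply to every barrier here; for either member a barrier is the height above the reactant at its lowest located minimum; the energies at both levels rest on the geometries optimised at B3LYP-D3(BJ)/def2-SVP.

The barriers at B3LYP-D3(BJ)/def2-SVP are 17.5 kcal/mol for the acetoxymethyl member and 14.5 kcal/mol for the hydrogen member, a gap of 3.0 kcal/mol with the hydrogen member as the lower.

The acetoxymethyl member's barrier stands at 19.5 kcal/mol and the hydrogen member's at 15.9 kcal/mol at ωB97M-V/def2-TZVP, a gap of 3.6 kcal/mol with the hydrogen member as the lower.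

With the change of level the acetoxymethyl member's barrier moves by +2.0 kcal/mol and the hydrogen member's by +1.4 kcal/mol; the hydrogen member's barrier less the acetoxymethyl member's makes a gap of -3.0 kcal/mol before the change and of -3.6 kcal/mol after, a move of 0.6 kcal/mol.

Over 311 counted pairs, made of 235 reactions of this class, barriers move by 1.9 kcal/mol in the median, gaps by 0.4 kcal/mol, each taken without its sign; in eight of ten pairs the gap moves by 0.8 kcal/mol at most; among the 175 pairs with a called gap at B3LYP-D3(BJ)/def2-SVP the order is the same at ωB97M-V/def2-TZVP for 146, the other way round for none and too close to call for 29; this pair is among those counted.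

With a further pair of the class in view, the gap at B3LYP-D3(BJ)/def2-SVP carries over to ωB97M-V/def2-TZVP as it is, within 0.8 kcal/mol in eight cases of ten; a single barrier is another matter: its median move, 1.9 kcal/mol, is at least twice the gap's, 0.4 kcal/mol; none of these numbers says how accurate either level is.

With 0.6 kcal/mol, the move of this pair's gap lies within the allowance of 0.8 kcal/mol; the hydrogen member has the lower barrier at B3LYP-D3(BJ)/def2-SVP and at ωB97M-V/def2-TZVP alike: the order holds.

How often such an estimate holds was counted on some computed cases of the class; for further cases it may hold less often.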